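`C[C@@H:2]1[N:4]=[N:8][CH2:3][CH:1]=[C:5]1Cl>>C/[CH:2]=[C:5](\Cl)[CH:1]=[CH2:3].[N:4]#[N:8]`

`CC(C)(C)O[C:5]1=[CH:1][CH2:3][N:8]=[N:4][C@H:2]1C>>CC(C)(C)O/[C:5](=[CH:2]\C)[CH:1]=[CH2:3].[N:4]#[N:8]`

The two reactions drawn here belong to one class: read from left to right, each is a retro-Diels-Alder loss of dinitrogen from a 3,6-dihydropyridazine to a diene.

Both the chloro member and the tert-butoxy member start from a six-membered ring with two nitrogen atoms side by side in it, and the ring skeleton is the same in both. Going round the ring, the atoms run C2, N4, N8, C3, C1, C5 and back to C2. N4 and N8 share a double bond, and C1 and C5 share another. C2 carries a methyl group and one hydrogen, C3 is a methylene carbon, and C1 carries one hydrogen. In both reactions C2-N4 breaks and C3-N8 breaks, and the two nitrogen atoms leave the ring as one molecule. N8-N4 rises to a triple bond. C2-C5 rises to a double bond, C1-C3 rises to a double bond, and C5-C1 drops to a single bond. The products are dinitrogen and an open-chain diene, with C3 as its methylene end and the methyl group on C2 at the other end. One group differs between the members, the one on C5: a chlorine atom in the chloro member, a tert-butoxy group joined through its oxygen in the tert-butoxy member. C5 belongs to neither breaking bond. It stands directly next to C2, where C2-N4 breaks, and the group stays on C5 in the diene.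

A gap is called only where it is larger than 1.0 kcal/mol; the zero of both barriers is the reactant at its lowest located minimum; one set of geometries, from the gas phase, serves both media; electronic energy and the level B3LYP-D3(BJ)/def2-SVP hold for every barrier here. For the chloro member the barrier in the gas phase is 8.3 kcal/mol, for the tert-butoxy member it is 9.9 kcal/mol; the chloro member's is the lower by 1.6 kcal/mol. In a conductor-like polarizable continuum model of acetonitrile, the chloro member has a barrier of 9.9 kcal/mol and the tert-butoxy member one of 11.4 kcal/mol, a gap of 1.5 kcal/mol with the chloro member as the lower. Between the gas phase and the conductor-like model of acetonitrile the two barriers move by +1.6 kcal/mol (the chloro member) and +1.5 kcal/mol (the tert-butoxy member); the gap, the tert-butoxy member's barrier less the chloro member's, goes from +1.6 kcal/mol to +1.5 kcal/mol: a move of 0.1 kcal/mol. Among 315 counted pairs that 253 reactions of the class form, the same change of medium moves a barrier by 1.9 kcal/mol in the median and a pair's gap by 0.4 kcal/mol, sizes without sign; eight of ten gaps move by 0.8 kcal/mol or less; counted over the 144 pairs whose gap is called in the gas phase: the same order in the conductor-like model of acetonitrile in 124, the other order in 1, too close to call in 19; the count holds this pair too. Where a further pair of the class comes in, the estimate of the gap in the conductor-like model of acetonitrile is the gap in the gas phase, to within 0.8 kcal/mol in eight cases of ten; the barriers themselves move at least twice as far: 1.9 kcal/mol in the median against 0.4 kcal/mol; the 0.8 kcal/mol comes from the spread of the gaps' moves and holds nothing of the error of the continuum model. This pair's gap moves by 0.1 kcal/mol, within the 0.8 kcal/mol that eight of ten keep; the pair's order holds: the chloro member has the lower barrier in the gas phase and in the conductor-like model of acetonitrile.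

How often such an estimate holds was counted on some computed cases of the class; for further cases it may hold less often.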